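In the step `C/[CH:2]=[CH:3]\[CH:1](O)[NH:4]C>>C[CH:2](/[CH:3]=[CH:1]/O)[NH:4]C`, the reacting carbon C1 carries a hydroxyl group, one hydrogen and the nitrogen N4, and it is joined to C3 of a carbon-carbon double bond. By its class are meant the steps of two public data sets, computed anew, that share its pattern of bonds formed, broken and changed in order between the same elements. Besides its bond to C1, N4 bears one methyl group and one hydrogen. The double bond of the reactant runs between C3 and C2. Each of these two carbons bears one hydrogen, and C2 also carries a methyl group. As drawn, that methyl group and C1 stand cis across the double bond. C1 bears four different groups, and its configuration is not drawn. Both molecules are open chains with five carbon atoms, one nitrogen and one oxygen, and they are isomers with no formal charge on any atom.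

The methylamino group changes its place along the three-carbon unit C1, C3, C2. The C1-N4 bond breaks and the N4-C2 bond forms, which carries the nitrogen from one end of that unit to the other. C3-C2 drops to a single bond, and C1-C3 rises to a double bond. No hydrogen changes its place: the hydroxyl group stays whole, and N4 keeps its hydrogen and its methyl group. At the saddle point the reacting atoms C1, C3, C2 and N4 form a ring of four atoms.

The product is an enol. Its new double bond joins C1, now bearing the hydroxyl group and one hydrogen, to C3, and the hydroxyl group and C2 stand trans across it. C2 is now a saturated carbon bearing N4, its methyl group, one hydrogen and C3.

Geometries from B3LYP-D3(BJ)/def2-SVP; on them electronic energies in the gas phase, barriers from the minimum at the reactant end of the path. -0.6 kcal/mol: by so much this step's barrier moves from B3LYP/def2-SVP, 67.8 kcal/mol, to B3LYP-D3(BJ)/def2-SVP, 67.2 kcal/mol. In its class, 181 steps computed alike, the same change comes to -0.4 kcal/mol in the median and to between -1.1 kcal/mol and +0.1 kcal/mol in eight of ten: this step lies inside that span. A small median move, -0.4 kcal/mol: what counts on a next step of this class computed alike is the allowance, 0.7 kcal/mol around the barrier at B3LYP/def2-SVP with the median added: it held in eight of ten or more of these steps. This step's own sum, 67.4 kcal/mol, misses its barrier at B3LYP-D3(BJ)/def2-SVP by 0.2 kcal/mol: within the allowance; with nothing added the two barriers lie 0.6 kcal/mol apart; this step is one of the 181 steps counted.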